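`COC(=O)[C:5]1=[C:1](OC)[CH2:8][S:9](=O)(=O)[CH2:2]1`

The ring holds five atoms. C1 and C5 share its double bond, with a methoxy group on C1 and an ester group on C5. Next to C1 stands the methylene carbon C8, next to C5 the methylene carbon C2, and both methylene carbons are bound to S9, which also carries two oxygens.

The reaction as drawn is `COC(=O)[C:5]1=[C:1](OC)[CH2:8][S:9](=O)(=O)[CH2:2]1>>COC(=O)[C:5]([C:1](OC)=[CH2:8])=[CH2:2].O=[S:9]=O`.

The step drawn here, read from left to right, is a cheletropic loss of sulfur dioxide from a 3-sulfolene to a diene.

C8-S9 and C2-S9 break. C8-C1 rises to a double bond, C5-C2 rises to a double bond, and C1-C5 drops to a single bond.

What would one expect from these structures? The forecaster reasoned that the barrier would be largely the cost of stretching two carbon-sulfur bonds, since no new bond would form. The forecaster expected these two bonds to differ. It reasoned that breaking C2-S9 first would leave electron deficiency at C2, and that C5 would pass it on to C1, where the methoxy oxygen could donate strongly. Breaking C8-S9 first would put the methoxy carbon at the centre of the fragment, where it should help much less. C2-S9 should therefore lengthen ahead of C8-S9. The forecaster pictured one concerted motion through a single transition state. That transition state should sit around the middle of the path.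

Now the calculation. Energies are given in electronic energy at B3LYP-D3(BJ)/def2-SVP in the gas phase, unless something else is named, and a barrier is counted from the minimum at the reactant end of the path. By bond order is meant the Wiberg bond order in the IAO basis.

How many stages does the path have? The blind forecast that the path would run in one stage holds: the path has a single stage.

Where does the transition state lie? The transition state lies at 52% of the stretch of the path in which the bonds change. The blind forecast that the transition state would be central holds: judged by how far the bond changes have come at the transition state, 52% on average (under 40% early, over 60% late), the transition state is central; the per cent of the stretch says where it lies on the way, which is another measure.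

The bonds to look at are C8-S9 and C2-S9: at 51% of the stretch of the path in which the bonds change the electronic energy at B3LYP-D3(BJ)/def2-SVP in the gas phase is 20.0 kcal/mol above the minimum at the reactant end of the path, with C8-S9 at 2.13 Å (bond order 0.46), C2-S9 at 2.41 Å (0.31).

How high is the barrier? In the calculation the climb comes out as a barrier of 33.6 kcal/mol in electronic energy above the minimum at the reactant end of the path at ωB97M-V/def2-TZVP//B3LYP-D3(BJ)/def2-SVP in the gas phase. Beside it stands a barrier of 20.0 kcal/mol in electronic energy above the minimum at the reactant end of the path at B3LYP-D3(BJ)/def2-SVP in the gas phase. The blind forecast of 34.0 kcal/mol for the barrier in electronic energy above the minimum at the reactant end of the path at B3LYP-D3(BJ)/def2-SVP in the gas phase came out 14.0 kcal/mol too high.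

Do the two carbon-sulfur bonds change together or one after the other? C2-S9 is half changed at 44% of the stretch of the path in which the bonds change. Beside this, C8-S9 is half changed at 56% of that stretch. The blind forecast that C2-S9 would change before C8-S9 along the path has the numbers leaning for it: they put C2-S9 ahead, though not by enough on every measure for a firm call.

The same two bonds, C8-S9 and C2-S9, are the ones to look at again: at 100% of the stretch of the path in which the bonds change the electronic energy at B3LYP-D3(BJ)/def2-SVP in the gas phase is 9.1 kcal/mol above the minimum at the reactant end of the path, with C8-S9 at 2.66 Å (bond order 0.11), C2-S9 at 2.91 Å (0.04).

At 100% of that stretch the path is not yet at its end: the energy there lies 10.3 kcal/mol above the minimum at the product end of the path. The calculation gives a reaction energy in electronic energy between the minima at the two ends of the path at B3LYP-D3(BJ)/def2-SVP in the gas phase that comes to -1.2 kcal/mol. The def2-SVP basis is too small for the bonds of oxidised sulfur. With the geometries unchanged, a better level, ωB97M-V/def2-TZVP, gives this step a reaction energy of +11.5 kcal/mol. In electronic energy the step is therefore uphill, not downhill.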